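`C[C:6](=[O:1])[C@@H:9](c1ccncc1)[SiH3:4]`

Note to self, for the next reread of this one.

Start with what sits where. C6 is a ketone carbon: it carries a methyl group and is double-bonded to O1, and at this stage O1 has no other partner. Next to C6 stands C9, which has four groups on it: C6, one hydrogen, a pyridine ring joined through the ring carbon opposite the nitrogen, and the silyl group centred on Si4. That makes C9 a stereocentre on the left-hand side. Si4, C9, C6 and O1 form a chain, and O1 lies three bonds away from Si4 along it.

The reaction as drawn is `C[C:6](=[O:1])[C@@H:9](c1ccncc1)[SiH3:4]>>C/[C:6]([O:1][SiH3:4])=[CH:9]\c1ccncc1`.

As drawn, from left to right, this step is a 1,3-shift of a silyl group from carbon to oxygen.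

Reading the two sides against each other: Si4-C9 breaks and Si4-O1 forms. C6-O1 drops to a single bond, and C9-C6 rises to a double bond. On the right-hand side, C9 has three groups on it, O1 has two partners, C6 and Si4, and the stereocentre is gone. The methyl group and the pyridine ring are attached in the same way on both sides, and the three hydrogens stay on Si4.

Open for now: where the transition state lies, how high it stands, how far the bond changes have come there, and how the two ends of the path compare. I take these one at a time along the path.

Conventions: energies are given in electronic energy at B3LYP-D3(BJ)/def2-SVP in the gas phase, unless something else is named, and a barrier is counted from the minimum at the reactant end of the path. Also, by bond order is meant the Wiberg bond order in the IAO basis.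

Now along the path. The path runs in one stage.

The two bonds to watch are those at Si4, namely Si4-O1 and Si4-C9. In the calculation, at 25% of the stretch of the path in which the bonds change the electronic energy at B3LYP-D3(BJ)/def2-SVP in the gas phase is 14.1 kcal/mol above the minimum at the reactant end of the path, with Si4-O1 at 2.29 Å (bond order 0.14), Si4-C9 at 2.02 Å (0.76).

Where does the transition state lie? The transition state comes at 57% of the stretch of the path in which the bonds change.

What do Si4-O1 and Si4-C9 look like at that point? At 57% of the stretch of the path in which the bonds change the electronic energy at B3LYP-D3(BJ)/def2-SVP in the gas phase is 26.4 kcal/mol above the minimum at the reactant end of the path, with Si4-O1 at 1.95 Å (bond order 0.43), Si4-C9 at 2.25 Å (0.40).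

And how high is the barrier? The climb comes out as a 26.4 kcal/mol barrier in electronic energy above the minimum at the reactant end of the path at B3LYP-D3(BJ)/def2-SVP in the gas phase. Next to it stands a 23.7 kcal/mol barrier in electronic energy above the minimum at the reactant end of the path at ωB97M-V/def2-TZVP//B3LYP-D3(BJ)/def2-SVP in the gas phase.

How far have the bond changes come at the transition state? Judged by how far the bond changes have come at the transition state, 54% on average (under 40% early, over 60% late), the transition state is central; the per cent of the stretch says where it lies on the way, which is another measure.

Next stop: Si4-O1 and Si4-C9 once more, with O1 and C9 as the atoms to keep an eye on. At 76% of the stretch of the path in which the bonds change the electronic energy at B3LYP-D3(BJ)/def2-SVP in the gas phase is 19.2 kcal/mol above the minimum at the reactant end of the path, with Si4-O1 at 1.81 Å (bond order 0.64), Si4-C9 at 2.46 Å (0.13).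

The point at 76% of that stretch is not the path's end: its energy stands 27.7 kcal/mol above the minimum at the product end of the path. The calculation gives a reaction energy of -8.5 kcal/mol in electronic energy between the minima at the two ends of the path at B3LYP-D3(BJ)/def2-SVP in the gas phase.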